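The pentafluorophenyl member: `C/[CH:1]=[CH:2]\CC#N.Fc1c(F)c(F)c([C:9](=[O:8])[O:5][OH:3])c(F)c1F>>C[C@H:1]1[C@@H:2](CC#N)[O:3]1.Fc1c(F)c(F)c([C:9]([OH:8])=[O:5])c(F)c1F`

The 4-chlorophenyl member: `C/[CH:1]=[CH:2]\CC#N.Clc1ccc([C:9](=[O:8])[O:5][OH:3])cc1>>C[C@H:1]1[C@@H:2](CC#N)[O:3]1.Clc1ccc([C:9]([OH:8])=[O:5])cc1`

Read from left to right, both reactions drawn here are of one class: each is an epoxidation of an alkene by a peracid (the Prilezhaev reaction).

The single change between the two structures is the aryl group on C9 of the peracid: the pentafluorophenyl member has a ring with five fluorines, and the 4-chlorophenyl member has a ring with one chlorine, para to the ring carbon attached to C9. The alkene is the same in both members, a nitrile with a chain of five carbons. Its double bond is C1-C2, with a methyl group on C1 and a cyanomethyl group on C2, drawn cis to each other. In the peracid, C9 is double-bonded to O8 and single-bonded to O5, O5 is bonded to O3, and O3 is bonded to H3.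

In both members three bonds form: C1-O3 and C2-O3, which close the epoxide, and H3-O8. Two bonds break: O3-O5 and O3-H3. C1-C2 drops to a single bond, O5-C9 rises to a double bond, and C9-O8 drops to a single bond. The changed group stands on C9, which keeps its three neighbours. Next to C9 are O5, which loses O3, and O8, which gains H3.

One product is the epoxide, a three-membered ring of two carbons and one oxygen, the same in both members. The other is the carboxylic acid that keeps each member's aryl group.

Either member's barrier starts from the separated molecules; every barrier below is an electronic energy at B3LYP-D3(BJ)/def2-SVP; both media are asked on one set of geometries, optimised in the gas phase; a gap is called only where it is larger than 1.0 kcal/mol.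

The barriers in the gas phase are 8.8 kcal/mol for the pentafluorophenyl member and 11.0 kcal/mol for the 4-chlorophenyl member; the pentafluorophenyl member's is the lower by 2.2 kcal/mol.

In a conductor-like polarizable continuum model of toluene one finds a barrier of 7.8 kcal/mol for the pentafluorophenyl member and of 10.4 kcal/mol for the 4-chlorophenyl member: the two lie 2.6 kcal/mol apart, and the pentafluorophenyl member has the lower barrier.

With the change of medium the pentafluorophenyl member's barrier moves by -1.0 kcal/mol and the 4-chlorophenyl member's by -0.6 kcal/mol: the gap (the 4-chlorophenyl member's barrier less the pentafluorophenyl member's) goes from +2.2 kcal/mol to +2.6 kcal/mol and so moves by 0.4 kcal/mol.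

Among 549 counted pairs that 402 reactions of the class form, the same change of medium moves a barrier by 0.8 kcal/mol in the median and a pair's gap by 0.3 kcal/mol, sizes without sign; eight of ten gaps move by 0.7 kcal/mol or less; among the 388 pairs with a called gap in the gas phase the order is the same in the conductor-like model of toluene for 357, the other way round for none and too close to call for 31; this pair is among those counted.

Turning to a further pair of the class, the gap in the conductor-like model of toluene is estimated as the gap in the gas phase, plus or minus 0.7 kcal/mol in eight cases of ten; a single barrier is another matter: its median move, 0.8 kcal/mol, is at least twice the gap's, 0.3 kcal/mol; none of these numbers says how accurate the continuum model is.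

For this pair the gap's move is 0.4 kcal/mol: within the 0.7 kcal/mol of eight in ten; and the order stands: the lower barrier is the pentafluorophenyl member's in the gas phase and in the conductor-like model of toluene.

How often such an estimate holds was counted on some computed cases of the class; for further cases it may hold less often.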